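As drawn, `C=C(C)[N:9](N)[O:1][CH:5]=C` has a nitrogen, N9, that bears three groups: an amino group, an isopropenyl group and the oxygen O1. O1 in turn holds a vinyl group through the carbon C5. In the product `C=C(C)[N+:9](N)([O-:1])[CH:5]=C` the same vinyl group sits on N9, which now has four neighbours and a formal positive charge, while O1 is bonded to N9 alone and has a formal negative charge.

Which bonds must change? N9-C5 forms and C5-O1 breaks. N9 and O1 stay joined throughout, so at the transition state the three reacting atoms make up a ring of three.

What would one expect from the structures alone? The forecaster reasoned that the shift creates formal charges where there were none and that nothing in the medium would stabilize them. It reasoned that the nitrogen lone pair would have to reach a carbon still bound to oxygen within a three-membered arrangement, so a large barrier was expected. The forecaster argued that a product lying above the reactant should give a transition state that looks like the product. The forecaster thought that the vinyl carbon would have to swing away from oxygen before overlap with the nitrogen lone pair could develop, so the old bond was expected to change before the new one. With one saddle point and no intermediate, the forecaster pictured one continuous motion of the vinyl group, and a path without separate stages was expected.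

Two conventions are needed for the walk along the path. For the energies, energies are given in electronic energy at B3LYP-D3(BJ)/def2-SVP in the gas phase, unless something else is named, and a barrier is counted from the minimum at the reactant end of the path. For the bonding, charges are IAO charges and bond orders are Wiberg bond orders in the IAO basis.

Where do the atoms stand at the start of the stretch? The things to look at are the distance from N9 to C5 across the ring and the bond that ties C5 to O1: at 1% of the stretch of the path in which the bonds change the electronic energy at B3LYP-D3(BJ)/def2-SVP in the gas phase is 12.0 kcal/mol above the minimum at the reactant end of the path, with N9-C5 at 2.12 Å (bond order 0.05), C5-O1 at 1.38 Å (0.99).

What comes next? The same two contacts are worth reading again at the top of the profile, where the vinyl carbon is bound to both heteroatoms: at 73% of that stretch the energy is 52.8 kcal/mol, with N9-C5 at 1.55 Å (bond order 0.71), C5-O1 at 1.69 Å (0.50).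

How high is the top? The calculation gives a 52.8 kcal/mol barrier in electronic energy above the minimum at the reactant end of the path at B3LYP-D3(BJ)/def2-SVP in the gas phase. On the same geometries a second functional gives a 50.6 kcal/mol barrier in electronic energy above the minimum at the reactant end of the path at ωB97M-V/def2-TZVP//B3LYP-D3(BJ)/def2-SVP in the gas phase. On the height: the blind forecast of 40.0 kcal/mol for the barrier in electronic energy above the minimum at the reactant end of the path at B3LYP-D3(BJ)/def2-SVP in the gas phase came out 12.8 kcal/mol too low.

Where does the saddle point lie on the way from reactant to product? On the position: the blind forecast that the transition state would be late holds: judged by how far the bond changes have come, the transition state is late.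

Do the two bonds change one after the other? On the sequence: the forecast that C5-O1 would change before N9-C5 along the path has the numbers leaning against it: at the transition state they put N9-C5 ahead, though not by enough on every measure for a firm call.

Does the profile show any separate stages? On its shape: the forecast that the path would run in one stage holds: the path runs in one stage.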